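At the reactant end of the path, before any bond has started to change, there are two separate molecules on the bench of the drawing, and the whole change, with its reacting atoms numbered, is `Cl[C:2]#[N+:3][O-:6].CO/[CH:7]=[CH:1]\C>>CO[C@H:7]1[C:2](Cl)=[N:3][O:6][C@H:1]1C`. As drawn, from left to right, this step is a 1,3-dipolar cycloaddition of a nitrile oxide to an alkene.

I take the partners one at a time, the way I check reagents off a list. The first is `[O-:6][N+:3]#[C:2]Cl`, a short chain of atoms: a chlorine on C2, C2 joined to N3 by a triple bond, and N3 joined to O6. N3 carries the formal plus charge and O6 the formal minus charge. Chlorine is the one substituent on this molecule, and it sits directly on the reacting carbon C2.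

The second partner is `C/[CH:1]=[CH:7]\OC`, a small alkene with its double bond between C7 and C1. C7 bears a methoxy group, attached through its oxygen, and one hydrogen. C1 bears a methyl group and one hydrogen. The two alkene carbons therefore differ, and it matters to a chemist which end goes where.

The drawing settles that. Two bonds form. C2-C7 is the new carbon-carbon bond, and it joins the chlorine-bearing carbon to the methoxy-bearing carbon. O6-C1 is the new carbon-oxygen bond, and it joins the oxygen end of the first partner to the methyl-bearing carbon of the alkene. C7-C1 drops to a single bond. C2-N3 is drawn as a triple bond on the left and as a double bond on the right. O6-N3 is drawn as a single bond on both sides. The formal charges on N3 and O6 are gone on the right, and every atom that was bonded to a neighbour stays bonded to it.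

The product is `CO[C@H:7]1[C:2](Cl)=[N:3][O:6][C@H:1]1C`, a five-membered ring closed through C7, C2, N3, O6 and C1 in that order. Its one double bond is C2-N3, and C2 keeps its chlorine. C7 and C1 are now neighbouring ring carbons and stereocentres as drawn, with the methoxy group on C7 and the methyl group on C1.

How far a bond has come means the share that it has made of its change in Wiberg bond order between the path's two ends; energies are electronic, at B3LYP-D3(BJ)/def2-SVP, in the gas phase, counted from the complex of the two partners. 11.9 kcal/mol up to the saddle point, -45.6 kcal/mol from end to end of the path. The saddle point has C2-C7 at 2.37 Å (bond order 0.23) and O6-C1 at 2.35 Å (bond order 0.20). The 1,461 steps of its class, computed alike, have a median of 26% for how far the two forming bonds have come at the saddle point, and eight of ten lie between 21% and 31%; here it is 23% on the mean: this step lies inside that span. Cut in two at their median reaction energy, -34.6 kcal/mol, these steps part so: the more downhill half has its saddle points at a median of 24%, the other half at 29%: in this class the bonds have come less far at the saddle points of the more downhill steps; this step is of the more downhill half. Beside two other classes computed alike, from the most downhill on, each with its median reaction energy and the median of how far the bonds have come at its saddle points: this step's class, 1,461 steps: -34.6 kcal/mol, 26%; a transfer of two hydrogens from an amine borane to a carbonyl group, 97 steps: -15.3 kcal/mol, 38%; an electrocyclic ring opening of a cyclobutene, 210 steps: -9.5 kcal/mol, 45%. Within 5 points of the median of this step's class: there lie eight of ten or more of its steps, and so much a next step of the class has to allow for; less far the more downhill that next step is. On the same geometries the more reliable ωB97M-V/def2-TZVP gives this step a reaction energy of -54.5 kcal/mol. ωB97M-V/def2-TZVP also gives this step a barrier of 16.4 kcal/mol, though it may overshoot there. At ωB97M-V/def2-TZVP the median reaction energy for this step's class would be about -45 kcal/mol in place of -34.6 kcal/mol.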